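Look at the drawing, `C[C:8]#[N+:4][S-:7].N#CC[N:3]=[CH2:9]>>C[C:8]1=[N:4][S:7][CH2:9][N:3]1CC#N`, and you find a methyl group on C8 and a cyanomethyl group on N3, right at the reacting atoms. As drawn, from left to right, this step is a 1,3-dipolar cycloaddition of a nitrile sulfide to an imine. What is each molecule? On the left, `C[C:8]#[N+:4][S-:7]` is a chain of C8, N4 and S7, with a formal plus charge on N4 and a formal minus charge on S7. The other reactant, `[CH2:9]=[N:3]CC#N`, carries a methylene end, C9, double-bonded to N3. And on the right? `C[C:8]1=[N:4][S:7][CH2:9][N:3]1CC#N` is one neutral molecule with a five-membered ring of C8, N4, S7, C9 and N3. Which bonds are new? You count two: C8-N3 and S7-C9. Which are gone? None of the drawn bonds is gone. C8-N4, a triple bond on the left, is drawn double on the right, and N3-C9, double on the left, is drawn single on the right. All energies are electronic energies in the gas phase; only the level of the energy changes: the geometries are those of B3LYP-D3(BJ)/def2-SVP; reaction energies are differences between the separate, relaxed molecules of the two sides. This step's reaction energy reads -43.7 kcal/mol at B3LYP-D3(BJ)/def2-SVP and -39.8 kcal/mol at B3LYP-D3(BJ)/def2-TZVP: a shift of +3.9 kcal/mol. Within the class, over 69 counted steps, the shift has a median of +5.1 kcal/mol, eight of ten from +3.6 kcal/mol to +6.6 kcal/mol; among those counted, this step lies inside that span. For a further step of this class, add 5.1 kcal/mol to its reaction energy at B3LYP-D3(BJ)/def2-SVP to estimate the one at B3LYP-D3(BJ)/def2-TZVP, usually to within 1.5 kcal/mol, that span's farthest reach from its median; such a margin covers the move from one level to the other and says nothing of the error left at the second. Applied to this step, the rule turns -43.7 kcal/mol into -38.6 kcal/mol (plus 5.1 kcal/mol); at B3LYP-D3(BJ)/def2-TZVP the calculation gives -39.8 kcal/mol; the difference, 1.2 kcal/mol, is inside the margin.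

How often such an estimate holds was counted on some computed cases of the class; for further cases it may hold less often.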